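We begin with what the forecaster could see and what it could not. It had the structures, the bonds that change, the level and the medium; every number of the calculation stayed hidden from it. So let us put the two molecules on the board, as it met them.

As drawn, from left to right, this step is a 1,3-dipolar cycloaddition of an azomethine ylide to an alkene.

Partner A is `[CH2-:6]/[N+:7](C)=[CH:1]/C(C)=O`, which bears C1, C6 and N7, and partner B is `N#C/[CH:4]=[CH:8]\C#N`, which bears C4 and C8.

Look at the drawing with us. C1 carries the acetyl group and N7 a methyl group, while C6 is a bare methylene end. N7 bears the formal positive charge and C6 the formal negative charge. In the other molecule, C4 and C8 share the double bond, and each carries one cyano group. C1-C4 and C6-C8 are the new bonds, and C4-C8 and C1-N7 each drop to a single bond. The product as drawn is a five-membered ring holding one nitrogen.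

From these drawings the forecaster reasoned that the two ends of partner A would differ. It judged C1 to be substituted, conjugated and stabilized by its acyl group. It thought the bare methylene end at C6 to be the more nucleophilic and more accessible terminus. The forecaster argued that C4 and C8 would be equally activated, so that any unevenness would have to come from partner A. The forecaster expected C6-C8 to be the shorter of the two distances at the transition state and C1-C4 the longer. The forecaster expected an early transition state with both bonds still long. For the height, it reasoned that a stabilized ylide meeting a doubly activated alkene would have a modest electronic barrier. The forecaster argued that the free energy would also carry an entropic penalty for bringing two molecules together.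

Now we turn to the calculation. The path has a single stage. The saddle point has the exo shape, with the acetyl carbonyl group s-cis to the reacting C1-N7 double bond, and it carries a single imaginary frequency of 257i cm-1.

The optimised structure has C1-C4 measuring 2.46 Å at the transition state. The forecast of 2.50 Å for C1-C4 came out 0.04 Å too long, which counts as a hit. Its companion is C6-C8 measuring 2.33 Å. The forecast of 2.20 Å for C6-C8 came out 0.13 Å too short, which counts as a hit. The path finishes with C1-C4 measuring 1.56 Å at the product end of the path and C6-C8 measuring 1.57 Å.

What does the imaginary mode do with these two distances? C1-C4 makes up 28% of the stretching of the two forming bonds in the imaginary mode, and C6-C8 makes up 72% of the stretching of the two forming bonds in the imaginary mode.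

Let us fix our terms for the next stretch of the board. By bond order is meant the Wiberg bond order in the IAO basis, by charge the IAO charge, at B3LYP-D3(BJ)/def2-SVP. The saddle point carries a C1-C4 bond order of 0.24 at the transition state and a C6-C8 bond order of 0.30. Alongside them stand a C4-C8 bond order of 1.45 and a C6-N7 bond order of 1.38.

How far have the forming bonds come? C1-C4 stands at 18% of its change in bond order, and C6-C8 stands at 24% of its change in bond order. The two forming bonds have made 21% of their change in bond order on average. The blind forecast that the transition state would be early holds: the saddle point is early.

Does charge pass between the two molecules? Partner A has given up 0.28 e of charge at the transition state, and partner B has taken up 0.28 e of charge at the transition state.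

We write the frontier orbitals beside that. Partner A offers the HOMO of partner A at -5.2 eV at B3LYP-D3(BJ)/def2-SVP and the LUMO of partner A at -1.5 eV at B3LYP-D3(BJ)/def2-SVP. Partner B offers the HOMO of partner B at -8.5 eV at B3LYP-D3(BJ)/def2-SVP and the LUMO of partner B at -3.2 eV at B3LYP-D3(BJ)/def2-SVP. The gap from the HOMO of partner B to the LUMO of partner A at B3LYP-D3(BJ)/def2-SVP, 7.0 eV, is larger than the gap from the HOMO of partner A to the LUMO of partner B at B3LYP-D3(BJ)/def2-SVP, 2.1 eV.

That leaves the energies, and we need their convention on the board. Barriers are counted from the separated molecules; unless something else is named they are given in free energy (harmonic, 1 atm), in the gas phase, at ωB97M-V/def2-TZVP//B3LYP-D3(BJ)/def2-SVP. For the step as drawn, the calculation has a reaction energy of -43.9 kcal/mol in free energy (harmonic, 1 atm) between the separate, relaxed molecules of the two sides at ωB97M-V/def2-TZVP//B3LYP-D3(BJ)/def2-SVP in the gas phase.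

Two continuum media are worth a line each. Going from the gas phase to the SMD (solvation model based on density) continuum model of acetonitrile at B3LYP-D3(BJ)/def2-SVP, in electronic energy, moves the barrier, counted from the separated molecules, by 0.5 kcal/mol, which counts as about the same. Going from the gas phase to the SMD (solvation model based on density) continuum model of toluene at B3LYP-D3(BJ)/def2-SVP, in electronic energy, moves the barrier, counted from the separated molecules, by 0.5 kcal/mol, which counts as about the same.

How high is the climb? The barrier in free energy (harmonic, 1 atm) above the separated molecules in the gas phase, always with the saddle point and the minima on both sides as optimised at B3LYP-D3(BJ)/def2-SVP, comes to 3.9 kcal/mol at B3LYP-D3(BJ)/def2-SVP, 4.2 kcal/mol at M06-2X/6-31G(d), 7.2 kcal/mol at M06-2X/def2-TZVP, 8.5 kcal/mol at ωB97X-D/def2-TZVP and 7.2 kcal/mol at ωB97M-V/def2-TZVP. The blind forecast of 20.0 kcal/mol for the barrier in free energy (harmonic, 1 atm) above the separated molecules at ωB97M-V/def2-TZVP//B3LYP-D3(BJ)/def2-SVP in the gas phase came out 12.8 kcal/mol too high.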